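Both reactions join the same fluorinated diene, `C=CC(=C)F`, to an aldehyde. The first reads `F[C:8]([CH:9]=[CH2:4])=[CH2:3].CN(C)C(=O)C[CH:6]=[O:2]>>CN(C)C(=O)C[C@H:6]1[CH2:3][C:8](F)=[CH:9][CH2:4][O:2]1`. Fluorine sits on C8, an inner carbon of the diene, and C3 and C4 are the two diene ends. The aldehydes are `CN(C)C(=O)C[CH:6]=[O:2]` for the dimethylcarbamoyl member and `[O:2]=[CH:6]Cc1ccncc1` for the 4-pyridyl member. Each aldehyde carbon C6 carries a methylene, and that methylene carries the group that differs. The change stands on no reacting atom; it sits one atom away from C6. As drawn, C3-C6 and C4-O2 form, and a six-membered ring with oxygen in it closes. C6-O2 drops to a single bond, C3-C8 and C9-C4 drop to single bonds, and C8-C9 rises to a double bond.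

The forecaster reasoned that the diene would be the nucleophile and the carbonyl the electrophile. It reasoned that the barrier would depend mainly on how electrophilic each substituent would make C6. The forecaster expected the pyridine ring to withdraw through the methylene. The dimethylamide carbonyl was expected to be the stronger dipole and the better inductive acceptor. The forecaster thought that a flexible arm could turn its polar end toward the diene, whereas a rigid ring would offer little. The forecaster expected the dimethylcarbamoyl member to have the lower barrier. The forecaster reasoned that the shared one-carbon spacer would limit the gap.

Now the energies, where unless something else is named, barriers are counted from the separated molecules and given in electronic energy, in the gas phase, at ωB97M-V/def2-TZVP//B3LYP-D3(BJ)/def2-SVP. Each member's transition state is the exo one; the endo paths are not compared here. The blind forecast that the dimethylcarbamoyl member would have the lower barrier does not hold: the barrier in electronic energy above the separated molecules at ωB97M-V/def2-TZVP//B3LYP-D3(BJ)/def2-SVP in the gas phase for the dimethylcarbamoyl member, 25.4 kcal/mol, is higher than that for the 4-pyridyl member, 22.8 kcal/mol. As for the size of the gap, the blind forecast of 1.5 kcal/mol for the gap by which the dimethylcarbamoyl member would lie below the other, both barriers taken in electronic energy above the separated molecules at ωB97M-V/def2-TZVP//B3LYP-D3(BJ)/def2-SVP in the gas phase, came out 4.1 kcal/mol too large. Taken member against member, the barrier in electronic energy above the separated molecules at ωB97M-V/def2-TZVP//B3LYP-D3(BJ)/def2-SVP in the gas phase of the 4-pyridyl member lies 2.6 kcal/mol below that of the dimethylcarbamoyl member.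

Turning to the transition states, the charges are IAO charges and the bond orders are of Wiberg's kind, in the IAO basis, at B3LYP-D3(BJ)/def2-SVP. The changed group hangs off the carbon next to C6. The bond to ask about next is C3-C6, then C4-O2. At the transition state of the dimethylcarbamoyl member, C3-C6 is further along than C4-O2. For the other aldehyde, at the transition state of the 4-pyridyl member, C4-O2 is less advanced than C3-C6. Across the reacting atoms, the two members are about the same in the share of its change in bond order that C3-C6 has made, the share of its change in bond order that C4-O2 has made, the charge on C3, the charge on C4, the charge on C6 and the charge on O2, all at the transition state. On the path itself, the transition state is central in both members.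

At the end of the step, with the ring closed, the reaction energy in electronic energy between the separate, relaxed molecules of the two sides at ωB97M-V/def2-TZVP//B3LYP-D3(BJ)/def2-SVP in the gas phase for the dimethylcarbamoyl member, -28.9 kcal/mol, and that for the 4-pyridyl member, -29.0 kcal/mol, are about the same. Back at the barriers, the barrier in electronic energy above the separated molecules at B3LYP-D3(BJ)/def2-SVP in the gas phase for the 4-pyridyl member, 17.2 kcal/mol, is lower than that for the dimethylcarbamoyl member, 20.1 kcal/mol.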